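Question: which bonds change when this diazo compound closes to a ring, and how high is the barrier of that step? The reaction as drawn is `CCC(=O)[C:4](=[CH2:9])[C:1](C(=O)OC)=[N+:7]=[N-:8]>>CCC(=O)[C:4]1=[C:1](C(=O)OC)[N:7]=[N:8][CH2:9]1`. As drawn, from left to right, this step is a 1,5-electrocyclisation of a vinyldiazo compound to a 3H-pyrazole.

The groups on the reactant, `[CH2:9]=[C:4](C(=O)CC)[C:1](=[N+:7]=[N-:8])C(=O)OC`, can be read straight off the drawing. C1 is the diazo carbon: it bears the methyl ester group through the carbonyl carbon of that ester, is doubly bonded to N7, and is singly bonded to C4. N7 is the central nitrogen of the diazo unit and carries a formal plus charge; N8 is the outer nitrogen and carries a formal minus charge. C4 bears an ethyl ketone group, joined through its carbonyl carbon, and is doubly bonded to C9. C9 is a methylene end with two hydrogens. The five atoms C9, C4, C1, N7 and N8 make up one open chain, and its two ends are C9 and N8.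

The one bond that forms is C9-N8, which joins these two ends. C9-C4 and C1-N7 drop to single bonds, and C4-C1 rises to a double bond. N7-N8 is drawn as a double bond on both sides of the arrow. The ester group and the ketone group take no part in these bond changes.

The product, `CCC(=O)[C:4]1=[C:1](C(=O)OC)[N:7]=[N:8][CH2:9]1`, is a five-membered ring with no formal charges. In it C9 keeps its two hydrogens and now bears N8, while the ring double bond between C4 and C1 carries the ketone group on C4 and the ester group on C1.

Counted from the reactant at its lowest located minimum; in this class one molecule passes through the saddle point; all at B3LYP-D3(BJ)/def2-SVP in the gas phase, the geometries and harmonic frequencies too. Vibrations keep half a quantum each even at absolute zero: the zero-point energy; its change on the way to the saddle point goes into the barrier. The barrier goes from 31.4 kcal/mol in electronic energy to 29.7 kcal/mol with zero-point energy: by -1.7 kcal/mol. Over 57 counted reactions of the class: a median of -1.0 kcal/mol, -1.2 kcal/mol to -0.8 kcal/mol for four in five. For a further reaction of the class: its electronic barrier less 1.0 kcal/mol, margin 0.2 kcal/mol: enough in at least four of five counted reactions. 31.4 kcal/mol less 1.0 kcal/mol leaves 30.4 kcal/mol; computed: 29.7 kcal/mol; the gap, 0.7 kcal/mol, lies outside the margin.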